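`CC[N+:3](=[CH2:9])[O-:4].C[C:5]#[C:8]Br>>CC[N:3]1[CH2:9][C:5](C)=[C:8](Br)[O:4]1`

`COC(=O)C[N+:3](=[CH2:9])[O-:4].C[C:5]#[C:8]Br>>COC(=O)C[N:3]1[CH2:9][C:5](C)=[C:8](Br)[O:4]1`

Each of the two reactions drawn here, read from left to right, is a 1,3-dipolar cycloaddition of a nitrone to an alkyne.

The single change between the two structures is the group on N3: an ethyl group in the ethyl member, a (methoxycarbonyl)methyl group in the (methoxycarbonyl)methyl member. That group is bonded directly to N3, one of the reacting atoms, and N3 acquires no new neighbour in either reaction; the ester group stands one methylene carbon away from N3. Everything else is shared. Each nitrone has a methylene end, C9, double-bonded to N3, which bears the formal positive charge, and O4, which bears the formal negative charge and is singly bonded to N3. The partner in both reactions is the same alkyne, with a methyl group on C5 and bromine on C8. Two bonds form: C9-C5 joins the methylene end to the methyl-bearing alkyne carbon, and O4-C8 joins the oxygen to the bromine-bearing one. C9-N3 drops to a single bond, and the C5-C8 triple bond becomes a double bond. No bond breaks as drawn. Each product is a neutral five-membered ring of N3, C9, C5, C8 and O4, with the double bond between C5 and C8, the methyl group on C5, the bromine on C8, and the varied group on N3.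

No structure is optimised anew in the solvent model: the geometries are the gas-phase ones; the barriers are given in electronic energy, all of them at B3LYP-D3(BJ)/def2-SVP; two barriers that lie 1.0 kcal/mol or less apart count as too close to call; the two barriers have the same kind of zero: the separated molecules.

In the gas phase the barrier is 10.2 kcal/mol for the ethyl member and 6.3 kcal/mol for the (methoxycarbonyl)methyl member; between the two lies a gap of 3.9 kcal/mol, the (methoxycarbonyl)methyl member being the lower.

For the ethyl member the barrier in a conductor-like polarizable continuum model of acetonitrile is 12.3 kcal/mol, for the (methoxycarbonyl)methyl member it is 9.8 kcal/mol; between the two lies a gap of 2.5 kcal/mol, the (methoxycarbonyl)methyl member being the lower.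

The barriers move by +2.1 kcal/mol for the ethyl member and by +3.5 kcal/mol for the (methoxycarbonyl)methyl member between the gas phase and the conductor-like model of acetonitrile; with its sign, as the (methoxycarbonyl)methyl member's barrier less the ethyl member's, the gap reads -3.9 kcal/mol and then -2.5 kcal/mol: a move of 1.4 kcal/mol.

Across 266 counted pairs of 274 reactions in this class, barriers move by 4.0 kcal/mol in the median, gaps by 0.4 kcal/mol, each taken without its sign; in eight of ten pairs the gap moves by 0.8 kcal/mol at most; 183 of the pairs have a gap that is called in the gas phase: in the conductor-like model of acetonitrile the order is kept in 162 of these, turned round in 1 and too close to call in 20; the count takes in this pair too.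

When a further pair of the class is taken up, the gap in the gas phase stands for the gap in the conductor-like model of acetonitrile, give or take 0.8 kcal/mol in eight cases of ten; the barriers themselves move at least twice as far: 4.0 kcal/mol in the median against 0.4 kcal/mol; how true the continuum model is lies outside these numbers.

Here the gap moves by 1.4 kcal/mol, which is beyond the allowance of 0.8 kcal/mol; the (methoxycarbonyl)methyl member has the lower barrier in the gas phase and in the conductor-like model of acetonitrile alike: the order holds.

How often such an estimate holds was counted on some computed cases of the class; for further cases it may hold less often.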